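Notes to self on this one, the step as drawn: `Clc1ccc[c:10]2c1[c:7]([C:9](=[O:8])[O-:3])[n:2][o:1]2>>[O:8]=[C:9]=[O:3].Clc1ccc[c:10]([O-:1])c1[C:7]#[N:2]`.

The forecaster thought of the products straight away and judged that the step should release a great deal of energy. It reasoned that a very stable linear molecule and a delocalized ring oxygen anion should come out of the step.

As drawn, from left to right, this step is a Kemp decarboxylation, in which a 1,2-benzisoxazole-3-carboxylate loses carbon dioxide in one step as the N-O bond breaks.

Now the drawing, atom by atom. There is a five-membered ring fused to a six-membered carbon ring. C7, N2 and O1 all belong to the isoxazole ring, and O1 is bonded to C10. C7 bears the carboxylate carbon C9, which carries O3 and O8. The chlorine stands on the ring carbon next to the fusion carbon that bears C7. The formal negative charge sits on O3 on the left of the arrow and on O1 on the right. Two bonds break, C9-C7 and N2-O1, while O3-C9 goes from a single to a double bond, and on the right C7 and N2 make up the cyano group.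

The forecaster reasoned that the electrons released from C9-C7 would flow into C7 and on into C7-N2. It expected that flow to make C7-N2 a triple bond and to push N2-O1 apart, which would leave the charge on O1. The forecaster judged that the chlorine should help that charge by pulling electrons. It mistakenly assumed that the continuum should favor the dispersed charge of the saddle point over the localized carboxylate, when in fact a polar continuum stabilizes a localized charge more. The forecaster concluded that both points should keep the barrier down.

For the geometry, the forecaster pictured C9-C7 as the more advanced bond at the transition state. It expected N2-O1 to lag and to stretch only in part, since its rupture would be driven by the charge arriving at C7. The forecaster concluded that the transition state would be early because the driving force should pull the saddle toward the reactant side and the ring bond should be only partly broken.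

Now the calculation. Energies are given in enthalpy at ωB97M-V/def2-TZVP//B3LYP-D3(BJ)/ma-def2-SVP (with p functions on hydrogen) in a conductor-like polarizable continuum model of acetonitrile, unless something else is named, and a barrier is counted from the minimum at the reactant end of the path; the geometries were optimised in that medium too. The overall energy of the step comes out as a reaction energy of -29.1 kcal/mol in enthalpy between the minima at the two ends of the path at ωB97M-V/def2-TZVP//B3LYP-D3(BJ)/ma-def2-SVP (with p functions on hydrogen) in a conductor-like polarizable continuum model of acetonitrile. The height of the climb is a barrier in enthalpy above the minimum at the reactant end of the path at ωB97M-V/def2-TZVP//B3LYP-D3(BJ)/ma-def2-SVP (with p functions on hydrogen) in a conductor-like polarizable continuum model of acetonitrile that comes to 24.1 kcal/mol. The blind forecast of 19.0 kcal/mol for the barrier in enthalpy above the minimum at the reactant end of the path at ωB97M-V/def2-TZVP//B3LYP-D3(BJ)/ma-def2-SVP (with p functions on hydrogen) in a conductor-like polarizable continuum model of acetonitrile was 5.1 kcal/mol too low.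

The saddle point itself has a single imaginary frequency of 443i cm-1, and the path runs in one stage.

Then the carbon-carbon bond. The optimised structures have C9-C7 measuring 1.53 Å at the reactant end of the path and C9-C7 measuring 1.85 Å at the transition state. The forecast of 1.98 Å for C9-C7 was 0.13 Å too long, which counts as a hit.

The ring bond, in the same two structures, comes with N2-O1 measuring 1.42 Å at the reactant end of the path and N2-O1 measuring 2.05 Å at the transition state. The forecast of 1.70 Å for N2-O1 was 0.35 Å too short. Of the stretching of the two breaking bonds in the imaginary mode, C9-C7 makes up 50%.

How far have the bonds come? By bond order is meant the Wiberg bond order in the IAO basis, by charge the IAO charge, at B3LYP-D3(BJ)/ma-def2-SVP (with p functions on hydrogen). The two breaking bonds stand at a bond order of 0.47 for C9-C7 at the transition state and a bond order of 0.38 for N2-O1. Around them the calculation has a bond order of 2.14 for C7-N2, a bond order of 1.68 for O3-C9 and a bond order of 1.67 for O8-C9. On the ring side comes a bond order of 1.35 for O1-C10. For the atoms, the path shows a charge of -0.21 e on O1 at the reactant end of the path and a charge of -0.50 e on O1 at the transition state. C9-C7 has made 47% of its change in bond order, and N2-O1 has made 63% of its change in bond order. N2-O1 is further along than C9-C7 at the transition state. The forecast that C9-C7 would be the more advanced bond does not hold. On average the two breaking bonds stand at 55% of their change in bond order at the transition state, with a synchronicity of 0.85 at the transition state. The blind forecast that the transition state would be early does not hold: this is a central transition state.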